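The bonds that change are read from this step, in which a copper boryl complex holds an allyl thiosemicarbazone by its alkene: `[Cu:1]<-1([B:4]2OCCO2)(<-[P:2](C2CCCCC2)(C2CCCCC2)C2CCCCC2)<-[CH:3](CNC(=S)N/N=C2\CCc3cc(c(cc23)OC)OC)=[CH2:5]1>>[Cu:1]([C@@H:3]([CH2:5][B:4]1OCCO1)CNC(N/N=C1\CCc2cc(c(cc12)OC)OC)=S)<-[P:2](C1CCCCC1)(C1CCCCC1)C1CCCCC1`. In the drawing C5-B4 forms, and Cu1-B4 and Cu1-C5 break. What happens here is the shift of a boryl group from copper to the end carbon of a bound alkene. The ligands of Cu1 at the start include tricyclohexylphosphine and a boryl group, and the boryl boron B4 sits in a five-membered ring with its pair of oxygens and an ethylene bridge. The origin of both geometries and energies is the neural network potential OrbMol v2; OrbMol v2 approximates ωB97M-V/def2-TZVPD, and a small network trained at this level on like steps corrected geometries and energies alike. The third hold on copper is the alkene, taken side-on through C3 and C5. C5 is the terminal methylene carbon, while C3 carries the methylene that leads to the thiourea nitrogen. Beyond that thiourea lies a hydrazone of a dimethoxyindanone, which stays outside the moving part. In the finished drawing C5 is bonded to boron, C3 is bonded to copper as an alkyl carbon, and copper keeps the phosphine P2.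

The drawing leaves some questions open. Which way round does the addition run in this account? The drawing set the direction of addition, the calculation did not find it, and the direction with Cu1 on C5 is not told here. Which spin state applies along the path? All three points were calculated as singlets. What of the thiourea and the hydrazone as sites of reaction? No other reactive group of the molecule was tested.

Now for the shape at each point, beginning with the copper bonds that break. At the start Cu1-B4 is 2.04 Å, at the transition state 2.07 Å. Cu1-C5 is 2.02 Å at the start, 2.01 Å in the transition structure and 2.94 Å at the end. The alkene carbons and the remaining copper bonds follow. At the saddle point C3-C5 reads 1.49 Å; it is 1.39 Å at the start and 1.55 Å at the end. Cu1-C3 goes from 2.10 Å at the start to 1.99 Å at the saddle and to 1.97 Å at the end. At the start Cu1-P2 is 2.26 Å, at the saddle point 2.18 Å, at the end 2.22 Å. The new bond comes last. No length is given for C5-B4 at the transition state, where the method is less certain. At the end C5-B4 measures 1.55 Å.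

The energies complete the answer. The zero is the starting minimum, with gas-phase electronic energy. The shift of boron to C5 takes a climb of 10.9 kcal/mol to the saddle point. The path started from a single initial conformer. The step ends 21.3 kcal/mol below its start, and the alkyl copper product faces a return barrier of 32.2 kcal/mol.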